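We start with what the forecaster had in front of it: the structures, the bonds that change, the level, the medium and the question asked. It had no number from the calculation, so no length, no charge and no energy. On the board we draw the step: `CC/[CH:7]=[N+:6](\C)[CH2-:2].C[C:1]#[C:4]CO>>CC[C@@H:7]1[N:6](C)[CH2:2][C:1](C)=[C:4]1CO`. As drawn, from left to right, this step is a 1,3-dipolar cycloaddition of an azomethine ylide to an alkyne. Partner A is `[CH2-:2]/[N+:6](C)=[CH:7]/CC`, which bears C2, N6 and C7, and partner B is `C[C:1]#[C:4]CO`, which bears C1 and C4.

Let us read the drawing slowly. In partner A, C2 is a bare methylene end with the formal negative charge, N6 carries a methyl group and the formal positive charge, and C7 carries the ethyl group. In partner B, C1 carries a methyl group and C4 carries the hydroxymethyl group. Two bonds form, C7-C4 and C2-C1. The product is drawn with a five-membered ring. Its ring double bond joins C1 and C4.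

Now we follow the forecaster's thinking. The forecaster reasoned that partner A carried no withdrawing group. It thought partner A would be a high-energy, electron-rich species whose occupied orbital would dominate. It judged the alkyne of partner B to be only weakly activated, so it reasoned that the asymmetry would come mostly from partner A. The forecaster argued that the bare methylene end C2 carried the larger share of the carbanion character, so it expected C2 to reach in further. It expected C2-C1 to be clearly shorter than C7-C4 at the transition state. It thought the step would release a great deal of energy, and it expected a transition state well toward the reactants with long forming bonds. The forecaster reasoned that partner B offered little electron demand, and it expected a barrier from the complex a bit above that of an activated alkyne. The forecaster concluded that the transition state would be early.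

Now we turn to the calculation, and to the saddle point itself, which has a single imaginary frequency of 198i cm-1. Let us take the methylene end of partner A and its new partner C1, where the optimised structure has C2-C1 measuring 2.53 Å at the transition state. The forecast of 2.25 Å for C2-C1 proved 0.28 Å too short. At the ethyl-bearing end we find C7-C4 measuring 2.61 Å. The forecast of 2.50 Å for C7-C4 proved 0.11 Å too short, which counts as a hit.

What does the motion across the saddle look like? C2-C1 makes up 67% of the stretching of the two forming bonds in the imaginary mode, and C7-C4 makes up 33% of the stretching of the two forming bonds in the imaginary mode. The path runs in two stages through a single transition state, with no minimum between them.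

Next we ask how far the electrons have followed the atoms. Bond orders are Wiberg bond orders in the IAO basis and charges are IAO charges, at B3LYP-D3(BJ)/def2-SVP. The new bonds stand at a C2-C1 bond order of 0.18 at the transition state and a C7-C4 bond order of 0.15. The bonds inherited from the partners show a C4-C1 bond order of 2.60, a C7-N6 bond order of 1.35 and a C2-N6 bond order of 1.33. C2-C1 has made 17% of its change in bond order, and C7-C4 has made 15% of its change in bond order. C2-C1 and C7-C4 are about equally far along at the transition state, and the two forming bonds have made 16% of their change in bond order on average at the transition state. The blind forecast that the transition state would be early holds: the transition state is early.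

What has happened to the charge on each partner? Partner A has given up 0.13 e of charge at the transition state, and partner B has taken up 0.13 e of charge at the transition state.

That brings us to the energies. Unless the sentence names something else, read every energy as electronic energy at ωB97M-V/def2-TZVP on geometries from B3LYP-D3(BJ)/def2-SVP in the gas phase and every barrier as measured from the complex of the two partners. For the frontier orbitals we write two gaps on the board: the gap from the HOMO of partner A to the LUMO of partner B at B3LYP-D3(BJ)/def2-SVP, 4.7 eV, is smaller than the gap from the HOMO of partner B to the LUMO of partner A at B3LYP-D3(BJ)/def2-SVP, 6.9 eV.

What does it take to bend the partners into their saddle-point shapes? The electronic distortion energy of partner B at B3LYP-D3(BJ)/def2-SVP in the gas phase, 5.7 kcal/mol, is larger than that of partner A, 3.2 kcal/mol. Once they meet, we have an electronic interaction energy of -12.9 kcal/mol between the two distorted partners at the transition state at B3LYP-D3(BJ)/def2-SVP in the gas phase.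

Across the whole step the calculation shows a reaction energy of -81.1 kcal/mol at ωB97M-V/def2-TZVP//B3LYP-D3(BJ)/def2-SVP in the gas phase, in electronic energy, between the minima at the two ends of the path. For the height of the saddle point it returns a barrier of 2.9 kcal/mol at ωB97M-V/def2-TZVP//B3LYP-D3(BJ)/def2-SVP in the gas phase, in electronic energy, above the complex of the two partners. The blind forecast of 12.0 kcal/mol for the barrier in electronic energy above the complex of the two partners at ωB97M-V/def2-TZVP//B3LYP-D3(BJ)/def2-SVP in the gas phase proved 9.1 kcal/mol too high.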